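Which bonds have to be made and which broken, and between which labelled atoms, in `C[C:5]1=[CH:2][C:9](=O)[C@:6]1(C)c1ccncc1>>C/[C:5]([CH:2]=[C:9]=O)=[C:6](/C)c1ccncc1`?

As drawn, from left to right, this step is an electrocyclic ring opening of a cyclobutenone to a vinylketene.

C9-C6 breaks. No new bond joins two atoms that stand apart in the reactant. C2-C5 drops to a single bond. C5-C6 rises to a double bond, and C9-C2 rises to a double bond.

What is the molecule on the left? It is a four-membered carbon ring with one double bond in the ring and a carbonyl group on it. C5 carries a methyl group and C2 a hydrogen, while C9 is the carbonyl carbon. C6 carries a methyl group and a pyridine ring, bound through the ring carbon opposite the nitrogen, and it is a stereocentre as drawn.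

What is the molecule on the right? It is an open chain with a ketene end: the oxygen is doubly bonded to C9, and C2 links that unit to C5. C5 and C6 each hold a methyl group, and the drawing places these two methyl groups on opposite sides of C5-C6.

One set of geometries, optimised at B3LYP-D3(BJ)/def2-SVP, serves both levels; the energies are electronic, in the gas phase; reaction energies are differences between the minima at the two ends of the path. For this step the calculation gives a reaction energy of -0.2 kcal/mol at B3LYP-D3(BJ)/def2-SVP and of -2.6 kcal/mol at B3LYP-D3(BJ)/def2-TZVP: the reaction energy shifts by -2.4 kcal/mol. Among the 127 steps counted for this class, the median shift is -1.7 kcal/mol, with eight of ten between -2.2 kcal/mol and -1.0 kcal/mol; this step, one of those counted, lies under that span. On a further step of the class, take 1.7 kcal/mol off the value at B3LYP-D3(BJ)/def2-SVP, and the result estimates its reaction energy at B3LYP-D3(BJ)/def2-TZVP; the margin is 0.7 kcal/mol (how far the span above reaches from its median); such a margin covers the move from one level to the other and says nothing of the error left at the second. This step by the rule: -0.2 kcal/mol less 1.7 kcal/mol comes to -1.9 kcal/mol, against -2.6 kcal/mol at B3LYP-D3(BJ)/def2-TZVP; the difference, 0.7 kcal/mol, is inside the margin; a step beyond the span's end nearer the median can still lie inside the margin, which is the span's longer side. This step's reaction energy is better taken from ωB97M-V/def2-TZVP, which on the same geometries gives +2.2 kcal/mol. Whether the step is uphill or downhill therefore depends on the level.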